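The bonds to look at in `CC/[CH:8]=[CH:9]/[CH2:4][SiH:7](C)C>>CC[C@H:8]([CH:9]=[CH2:4])[SiH:7](C)C` are Si7-C8, which forms, and Si7-C4, which breaks. Comparing the two structures, the silicon takes its hydrogen and its two methyl groups with it as it leaves the methylene carbon C4 for C8, the carbon that bears the ethyl group. C9 stands between those two carbons and stays bonded to both. The double bond shifts as well: C4-C9 rises to a double bond and C9-C8 drops to a single bond. C8 starts as an alkene carbon and ends up carrying four different groups: hydrogen, ethyl, vinyl and silyl. Nothing is added and nothing leaves, so reactant and product are isomers.

As drawn, from left to right, this step is a 1,3-silyl shift of an allylsilane.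

Anyone planning around this step has plain questions to ask. How high is the barrier? Counted from where? And how much does the figure depend on the method used to get it?

For all that follows, barriers are counted from the reactant at its lowest located minimum; unless something else is named they are given in electronic energy, in the gas phase, at ωB97M-V/def2-TZVP//B3LYP-D3(BJ)/def2-SVP. The silyl shift faces a barrier in electronic energy above the reactant at its lowest located minimum at ωB97M-V/def2-TZVP//B3LYP-D3(BJ)/def2-SVP in the gas phase that comes to 49.1 kcal/mol. One molecule takes part in this step. Beside that figure, the calculation has a barrier in electronic energy above the minimum at the reactant end of the path at ωB97M-V/def2-TZVP//B3LYP-D3(BJ)/def2-SVP in the gas phase that comes to 49.0 kcal/mol.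

Next comes the method. The geometries stay as they are, and only the energy is worked out anew. Side by side, the barrier in electronic energy above the reactant at its lowest located minimum in the gas phase, always with the saddle point and the minima on both sides as optimised at B3LYP-D3(BJ)/def2-SVP, comes to 51.2 kcal/mol at B3LYP-D3(BJ)/def2-SVP, 52.9 kcal/mol at B3LYP/6-31G(d), 48.7 kcal/mol at PBE0-D3(BJ)/def2-SVP and 49.1 kcal/mol at ωB97M-V/def2-TZVP.

A useful reference for comparison is the level at which the geometries were optimised. Take the moves away from that reference one at a time. Going from B3LYP-D3(BJ)/def2-SVP to B3LYP/6-31G(d)//B3LYP-D3(BJ)/def2-SVP, in electronic energy in the gas phase, raises the barrier, counted from the reactant at its lowest located minimum, by 1.7 kcal/mol. In the same way, going from B3LYP-D3(BJ)/def2-SVP to PBE0-D3(BJ)/def2-SVP//B3LYP-D3(BJ)/def2-SVP, in electronic energy in the gas phase, lowers the barrier, counted from the reactant at its lowest located minimum, by 2.5 kcal/mol.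

What remains is the energy of the product against the reactant. The path has a reaction energy in electronic energy between the minima at the two ends of the path at B3LYP-D3(BJ)/def2-SVP in the gas phase that comes to 2.8 kcal/mol. The step has a reaction energy in electronic energy between the minima at the two ends of the path at ωB97M-V/def2-TZVP//B3LYP-D3(BJ)/def2-SVP in the gas phase that comes to 2.5 kcal/mol.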